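For the step `CC[C:3]#[N+:9][O-:4].CS[C:7]1=[CH:2]C(=O)C=CC1=O>>CC[C:3]1=[N:9][O:4][C@@:7]2(SC)C(=O)C=CC(=O)[C@@H:2]12`, how high is the barrier, how long are C3-C2 and O4-C7 at the transition state, and what does that transition state look like?

The forecaster reasoned that two carbonyl groups should make the ring bearing C2 and C7 strongly electron-poor, and that the dipole built on C3, N9 and O4 should therefore act as the nucleophilic partner. It mistook C3 for the more nucleophilic end of that dipole, which in a nitrile oxide is the oxygen, O4. The forecaster argued that C2 should be the more accessible and more electrophilic ring carbon, though the second claim is probably mistaken, as the sulfur donor makes C2 more electron-rich than C7. The sulfur lone pair on C7 was thought to damp the electrophilicity of that carbon (probably a mistake, as it donates mainly to C2), and on that premise the forecaster concluded that O4-C7 should lag. Hence C3-C2 should lead at the transition state, and O4-C7 should be the longer of the two. The forecaster reasoned that a reactive dipole and an activated ring double bond should keep the barrier down, and that the sulfur donor and the fully substituted centre forming at C7 should nudge it up. The forecaster pictured one new bond advanced, the other only beginning and the conjugation of the ring partly disrupted, and it concluded that the transition state should be central.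

As drawn, from left to right, this step is a 1,3-dipolar cycloaddition of a nitrile oxide to an alkene. Partner A is `CC[C:3]#[N+:9][O-:4]`, which bears C3, O4 and N9, and partner B is `CS[C:7]1=[CH:2]C(=O)C=CC1=O`, which bears C2 and C7. Two bonds form, C3-C2 and O4-C7, and C2-C7 drops to a single bond while C3-N9 drops to a double bond. C3 keeps its ethyl group, and the methylthio group stays on C7. In the product `CC[C:3]1=[N:9][O:4][C@@:7]2(SC)C(=O)C=CC(=O)[C@@H:2]12` the atoms C3, N9, O4, C7 and C2 close a new ring of five atoms on the six-membered ring.

Now to the saddle point. The optimised structure has C3-C2 at 2.10 Å at the transition state. The forecast of 2.15 Å for C3-C2 proved 0.05 Å too long, which counts as a hit. The other forming bond comes in with O4-C7 at 2.40 Å. The forecast of 2.55 Å for O4-C7 proved 0.15 Å too long, which counts as a hit. The new ring closes with C3-C2 at 1.52 Å at the product end of the path and O4-C7 at 1.44 Å.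

Next come the frontier orbitals of the separate molecules. Partner A has the HOMO of partner A at -6.8 eV at B3LYP-D3(BJ)/def2-SVP and the LUMO of partner A at 0.6 eV at B3LYP-D3(BJ)/def2-SVP. Partner B has the HOMO of partner B at -6.5 eV at B3LYP-D3(BJ)/def2-SVP and the LUMO of partner B at -3.6 eV at B3LYP-D3(BJ)/def2-SVP. The gap from the HOMO of partner B to the LUMO of partner A at B3LYP-D3(BJ)/def2-SVP, 7.1 eV, is larger than the gap from the HOMO of partner A to the LUMO of partner B at B3LYP-D3(BJ)/def2-SVP, 3.2 eV. By bond order is meant the Wiberg bond order in the IAO basis, by charge the IAO charge, at B3LYP-D3(BJ)/def2-SVP. At the saddle point, partner A has given up 0.03 e of charge at the transition state, and partner B has taken up 0.03 e of charge at the transition state.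

The bonds themselves come next. The calculation finds C3-C2 with a bond order of 0.35 at the transition state and O4-C7 with a bond order of 0.17. The three bonds of the old framework appear as C3-N9 with a bond order of 2.07, C2-C7 with a bond order of 1.43 and N9-O4 with a bond order of 1.37. C3-C2 has made 36% of its change in bond order, and O4-C7 has made 18% of its change in bond order. On average the two forming bonds stand at 27% of their change in bond order. The two forming bonds give a synchronicity of 0.67 at the transition state. The path runs in one stage, and along the path O4-C7 lags behind C3-C2. The blind forecast that the transition state would be central does not hold: the saddle point is early.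

What remains is the energy. Unless something else is named, barriers are counted from the separated molecules and given in electronic energy, in the gas phase, at ωB97M-V/def2-TZVP//B3LYP-D3(BJ)/def2-SVP. The step as drawn comes with a reaction energy that comes to -43.4 kcal/mol between the separate, relaxed molecules of the two sides, in electronic energy at ωB97M-V/def2-TZVP//B3LYP-D3(BJ)/def2-SVP in the gas phase. For the climb to the saddle point the computed result is a barrier that comes to 5.1 kcal/mol above the separated molecules, in electronic energy at ωB97M-V/def2-TZVP//B3LYP-D3(BJ)/def2-SVP in the gas phase. The blind forecast of 11.0 kcal/mol for the barrier in electronic energy above the separated molecules at ωB97M-V/def2-TZVP//B3LYP-D3(BJ)/def2-SVP in the gas phase proved 5.9 kcal/mol too high.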